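Each of the four reactions joins one quinone, `O=C1C=CC(=O)C(Br)=C1`, to a butadiene that bears a single group on one terminal carbon. As drawn for the fluoro member, the reaction is `F/[CH:5]=[CH:3]/[CH:2]=[CH2:9].O=C1C=C(Br)C(=O)[CH:6]=[CH:1]1>>O=C1C=C(Br)C(=O)[C@@H:6]2[CH2:9][CH:2]=[CH:3][C@@H:5](F)[C@H:1]12`. The labels are the same in all four members. In the quinone, C1 and C6 are the two ring carbons of the reacting double bond; each carries one hydrogen, and each is joined to a carbonyl carbon. The bromine stands on the other ring double bond, on the carbon joined to the carbonyl next to C6, so it sits on no reacting atom. In the butadiene, C9 is a methylene end, and the opposite end, C5, carries the group that varies directly on a reacting atom.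

The four dienes are `[CH2:9]=[CH:2]/[CH:3]=[CH:5]/F` for the fluoro member, `[CH2:9]=[CH:2]/[CH:3]=[CH:5]/Br` for the bromo member, `[CH2:9]=[CH:2]/[CH:3]=[CH:5]/OC` for the methoxy member and `[CH2:9]=[CH:2]/[CH:3]=[CH:5]/C(F)(F)F` for the trifluoromethyl member. They can be grouped by the atom bonded to C5: a halogen in the fluoro and bromo members, an oxygen in the methoxy member, and a carbon bearing three fluorines in the trifluoromethyl member. In every member two bonds form, C9-C6 and C5-C1, and the reacting atoms make a ring of six atoms at the transition state. C9-C2 drops to a single bond, C3-C5 drops to a single bond, C6-C1 drops to a single bond, and C2-C3 rises to a double bond.

The forecaster reasoned that two carbonyl groups and a halogen would make the quinone strongly electron-poor, so that the barrier should fall as the diene grew richer in electrons and rise as it grew poorer. The forecaster expected that the methoxy group would be the strongest donor and would give the lowest barrier. Bromine and fluorine should both withdraw through the bonds and donate through their lone pairs. The forecaster judged that the pull of bromine would be the weaker of the two, and it expected the bromo member to sit below the fluoro member. The trifluoromethyl group should only withdraw, and the forecaster expected that it would give the highest barrier.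

The barriers come next. Energies are given in electronic energy at ωB97M-V/def2-TZVP//B3LYP-D3(BJ)/def2-SVP in the gas phase, unless something else is named, and a barrier is counted from the separated molecules. On the sequence of the four members: the blind forecast that the barriers would rise in the order the methoxy member, the bromo member, the fluoro member and the trifluoromethyl member holds as far as the calculation tells them apart: in rising order of the barrier in electronic energy above the separated molecules at ωB97M-V/def2-TZVP//B3LYP-D3(BJ)/def2-SVP in the gas phase: the methoxy member, 14.5 kcal/mol; the fluoro member, 16.6 kcal/mol, and the bromo member, 17.2 kcal/mol, about the same; the trifluoromethyl member, 19.5 kcal/mol. The series covers a range of 5.0 kcal/mol between the lowest and the highest value of the barrier in electronic energy above the separated molecules at ωB97M-V/def2-TZVP//B3LYP-D3(BJ)/def2-SVP in the gas phase in the series.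

A first quantity to set beside these barriers is the reaction energy of each member. In rising order of the reaction energy in electronic energy between the separate, relaxed molecules of the two sides at ωB97M-V/def2-TZVP//B3LYP-D3(BJ)/def2-SVP in the gas phase: the bromo member, -46.5 kcal/mol, and the trifluoromethyl member, -46.2 kcal/mol, and the fluoro member, -45.6 kcal/mol, about the same; the methoxy member, -40.1 kcal/mol.

Attention then turns to the transition states. In comparing them, charges are IAO charges and bond orders are Wiberg bond orders in the IAO basis, at B3LYP-D3(BJ)/def2-SVP. The transition state is early in all four members. The new bond at the methylene end is the place to begin. In rising order of the length of C9-C6 at the transition state: the methoxy member, 2.08 Å; the bromo member, 2.15 Å; the trifluoromethyl member, 2.20 Å, and the fluoro member, 2.21 Å, about the same.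

Does the barrier go along with the C9-C6 distance at the transition state?

Among the four members, in every pair that differs in both, the lower barrier in electronic energy above the separated molecules at ωB97M-V/def2-TZVP//B3LYP-D3(BJ)/def2-SVP in the gas phase goes with the shorter C9-C6 distance at the transition state; in one further pair the barrier differs though that distance does not.

Now the share of its change in bond order that each new bond has made. In rising order of the share of its change in bond order that C9-C6 has made at the transition state: the fluoro member, 37%, and the trifluoromethyl member, 37%, and the bromo member, 40%, about the same; the methoxy member, 46%. C5-C1 has made 32% of its change in bond order at the transition state of the fluoro member, and C9-C6 and C5-C1 are about equally far along at the transition state of the fluoro member. C5-C1 has made 31% of its change in bond order at the transition state of the bromo member. C5-C1 has made 27% of its change in bond order at the transition state of the methoxy member; there, C9-C6 is further along than C5-C1 at the transition state of the methoxy member. C5-C1 has made 34% of its change in bond order at the transition state of the trifluoromethyl member, and C9-C6 and C5-C1 are about equally far along at the transition state of the trifluoromethyl member.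

The remaining quantity is the charge on C5, the atom that carries the varied group. In rising order of the charge on C5 at the transition state: the bromo member, -0.18 e, and the trifluoromethyl member, -0.17 e, about the same; the methoxy member, 0.12 e; the fluoro member, 0.20 e.

Does the barrier go along with the charge on C5 at the transition state?

Among the four members, in three of the four pairs that differ in both, the lower barrier in electronic energy above the separated molecules at ωB97M-V/def2-TZVP//B3LYP-D3(BJ)/def2-SVP in the gas phase goes with the more positive charge on C5 at the transition state, in the other one with the more negative; in one further pair the barrier differs though that charge does not.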